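`COC(=O)[N:5]=[N+:2]=[N-:1].O=C(C(F)(F)F)[CH:7]=[CH2:6]>>COC(=O)[N:5]1[N:2]=[N:1][CH2:6][C@H:7]1C(=O)C(F)(F)F`

`COC(=O)[N:5]=[N+:2]=[N-:1].COC[CH:7]=[CH2:6]>>COC[C@@H:7]1[N:5](C(=O)OC)[N:2]=[N:1][CH2:6]1`

One class holds both reactions shown: taken from left to right as drawn, either one is a 1,3-dipolar cycloaddition of an azide to an alkene.

Both the trifluoroacetyl member and the methoxymethyl member have the same azide on the left-hand side: a chain of three nitrogen atoms, N5, N2 and N1, with a methoxycarbonyl group on N5 and N1 at the open end. Its partner in each case is a terminal alkene with the double bond C7-C6, in which C6 is a methylene end and C7 bears one hydrogen and one substituent. Each right-hand side is a single molecule with a ring of five atoms, linked in the sequence N5, N2, N1, C6, C7 and back to N5. Two bonds stand there that the left-hand side lacks: N5-C7 forms and N1-C6 forms. C7-C6 drops to a single bond and N5-N2 drops to a single bond, and no pair of atoms bonded on the left is separated on the right.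

The one group that is changed is the substituent on C7. In the trifluoroacetyl member it is the trifluoroacetyl group, attached through its carbonyl carbon, which bears a trifluoromethyl group. In the methoxymethyl member it is the methoxymethyl group, attached through its methylene carbon, which bears the methoxy oxygen. On both sides the group sits on C7, an atom whose bonds change: on the left at one end of the double bond, on the right on the ring atom that carries the new bond to N5 and stands next to C6.

Lower means more negative or less positive, and a lower member is named only where the two differ by more than 1.0 kcal/mol; right-hand side less left-hand side, taken between the separate, relaxed molecules of the two sides: that is either member's reaction energy; neither the kind of energy nor the medium changes: each number is an electronic reaction energy in the gas phase; reactants and products keep the structures optimised at B3LYP-D3(BJ)/def2-SVP, at whichever level their energy is computed.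

At B3LYP-D3(BJ)/def2-SVP the reaction energy of the trifluoroacetyl member is -25.9 kcal/mol and that of the methoxymethyl member -32.5 kcal/mol, so that the methoxymethyl member lies 6.6 kcal/mol lower.

The trifluoroacetyl member has a reaction energy of -18.7 kcal/mol at B3LYP-D3(BJ)/def2-TZVP, the methoxymethyl member one of -25.4 kcal/mol; the methoxymethyl member's reaction energy is the lower of the two, by 6.7 kcal/mol.

On paper, the methoxymethyl member's reaction forwards and the trifluoroacetyl member's backwards add up to an exchange, whose energy is the methoxymethyl member's reaction energy less the trifluoroacetyl member's.

Putting B3LYP-D3(BJ)/def2-TZVP in place of B3LYP-D3(BJ)/def2-SVP shifts the trifluoroacetyl member's reaction energy by +7.2 kcal/mol and the methoxymethyl member's by +7.1 kcal/mol; the difference was -6.6 kcal/mol and becomes -6.7 kcal/mol: a change of 0.1 kcal/mol.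

Within the class (490 counted pairs from 505 reactions), this change of level shifts a reaction energy by 6.8 kcal/mol and the difference within a pair by 0.4 kcal/mol, median sizes; in eight pairs out of ten the difference changes by at most 0.9 kcal/mol; 350 pairs can be ranked at B3LYP-D3(BJ)/def2-SVP, and at B3LYP-D3(BJ)/def2-TZVP the ranking is unchanged in 299, reversed in 1 and lost, as too close, in 50; this pair is part of that count.

For one more pair from the class, the difference at B3LYP-D3(BJ)/def2-SVP serves as the estimate at B3LYP-D3(BJ)/def2-TZVP, to within 0.9 kcal/mol eight times out of ten; the lower member stays the lower in 299 of 350 pairs that can be ranked; one reaction energy alone shifts by 6.8 kcal/mol in the median, at least double the 0.4 kcal/mol of a difference; agreement between the two settings is counted; the accuracy of either level is a separate matter.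

This pair's own difference changes by 0.1 kcal/mol between the two settings, within the rule's 0.9 kcal/mol; and the methoxymethyl member keeps the lower reaction energy from B3LYP-D3(BJ)/def2-SVP to B3LYP-D3(BJ)/def2-TZVP.

How often such an estimate holds was counted on some computed cases of the class; for further cases it may hold less often.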